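`FC(F)(F)c1ccc([N:8]=[N+:5]=[N-:7])cc1.C[C:1]#[C:3]CO>>C[c:1]1[n:8](-c2ccc(C(F)(F)F)cc2)[n:5][n:7][c:3]1CO`

`FC(F)(F)c1ccc([N:8]=[N+:5]=[N-:7])cc1.CC[C:3]#[C:1]C>>CC[c:3]1[n:7][n:5][n:8](-c2ccc(C(F)(F)F)cc2)[c:1]1C`

As drawn, from left to right, either reaction is a 1,3-dipolar cycloaddition of an azide to an alkyne.

The only change between the two drawings is the group on C3: the hydroxymethyl member carries a hydroxymethyl group there, and the ethyl member carries an ethyl group. The azide is the same molecule in both reactions: a benzene ring with the azide chain on one carbon and a trifluoromethyl group on the ring carbon opposite. N8 is the azide nitrogen bonded to the ring, N5 is the middle nitrogen and N7 is the end nitrogen. The other partner is an alkyne with its triple bond between C1 and C3, and C1 carries a methyl group in both members. In the hydroxymethyl member this partner is a four-carbon alcohol, and in the ethyl member it is a five-carbon hydrocarbon.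

Two bonds form, N8-C1 and N7-C3, and no bond breaks. The varied group sits directly on C3, an atom that takes one of the new bonds. The products are triazoles, each a five-membered ring of C1, C3, N7, N5 and N8. The benzene ring stays on N8 and the methyl group stays on C1, while C3 keeps the hydroxymethyl group in one product and the ethyl group in the other.

Either member's barrier starts from the separated molecules; a gap is called only where it is larger than 1.0 kcal/mol; the numbers compared are electronic energies in the gas phase; one set of geometries, from B3LYP-D3(BJ)/def2-SVP, serves both levels.

The hydroxymethyl member's barrier stands at 22.1 kcal/mol and the ethyl member's at 23.3 kcal/mol at M06-2X/def2-TZVP; between the two lies a gap of 1.2 kcal/mol, the hydroxymethyl member being the lower.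

At ωB97M-V/def2-TZVP the calculation gives 19.3 kcal/mol for the hydroxymethyl member and 20.3 kcal/mol for the ethyl member; with 1.0 kcal/mol between the two, the barriers are too close to call.

The change from M06-2X/def2-TZVP to ωB97M-V/def2-TZVP moves the hydroxymethyl member's barrier by -2.8 kcal/mol and the ethyl member's by -3.0 kcal/mol: the gap (the ethyl member's barrier less the hydroxymethyl member's) goes from +1.2 kcal/mol to +1.0 kcal/mol and so moves by 0.2 kcal/mol.

With 420 pairs of 327 reactions of this class counted, the median size of a barrier's move is 2.6 kcal/mol, that of a gap's move 0.1 kcal/mol; 0.3 kcal/mol or less holds for eight of ten gaps; the order that is called at M06-2X/def2-TZVP, in 229 pairs, stands at ωB97M-V/def2-TZVP in 217, is turned round in none and is too close to call in 12; this pair is one of those counted.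

Where a further pair of the class comes in, what the gap is at M06-2X/def2-TZVP serves as the estimate at ωB97M-V/def2-TZVP, and 0.3 kcal/mol is what eight of ten keep within; a single barrier is another matter: its median move, 2.6 kcal/mol, is at least twice the gap's, 0.1 kcal/mol; the 0.3 kcal/mol comes from the spread of the gaps' moves and holds nothing of the error of either level.

With 0.2 kcal/mol, the move of this pair's gap lies within the 0.3 kcal/mol that eight of ten keep; and the order that is called at M06-2X/def2-TZVP cannot be called at ωB97M-V/def2-TZVP.

How often such an estimate holds was counted on some computed cases of the class; for further cases it may hold less often.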